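On the page the step reads `c1c2c(cn[c:7]([O-:1])c2NC(=O)C)cc(OC)c1OC.c1cc(ccc1[CH2:6][Br:2])F>>c1c2c(c(NC(C)=O)[c:7]([O:1][CH2:6]c3ccc(cc3)F)nc2)cc(c1OC)OC.[Br-:2]`. The forecaster thought the anionic oxygen O1 would attack C6 from the side opposite the bromine in one step. As drawn, the step is a halide displacement at carbon by an aryloxide. Two bonds change as drawn: O1-C6 forms and C6-Br2 breaks. The substrate holds O1 on C7, next to the ring nitrogen, with the acetamido group on the neighbouring ring carbon. Two methoxy groups sit on the other ring. In the fluorobenzyl bromide, C6 carries the bromine and a ring with fluorine in the para position.

The forecaster reasoned that the charge on O1 would spread into the ring nitrogen and the fused rings. It judged that this would make O1 a weaker attacker than a simple alkoxide. The forecaster expected the nitrogen-hydrogen bond of the acetamido group to help hold the charge on O1, and it expected part of that help to be lost on attack. The forecaster judged the fluorobenzyl bromide to be a favourable partner. It reasoned that the ring next to C6 would help the transition state, and it expected bromide to be an excellent leaving group. Close contacts between the two partners should add somewhat to the barrier. The forecaster assumed that free energy would change only a little on reaching the transition state. The forecaster expected a clearly exothermic step, and it pictured a transition state fairly early to central. C6-Br2 should be stretched there, and O1-C6 should remain long.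

Both energies and geometries are those of OrbMol v2 (a neural network potential). For the energies, barriers count from the complex of the two partners, in gas-phase free energy (low modes treated after Grimme, 1 atm and 298 K), unless noted. The computation gives a barrier of 13.4 kcal/mol. The blind guess of 11.0 kcal/mol for the barrier ended up 2.4 kcal/mol too low. One initial conformer stands behind the barrier.

Now the bonds themselves, where GFN2-xTB supplied the Wiberg bond orders and the charges. The saddle point carries a bond order of 0.49 for C6-Br2 in the transition structure and a bond order of 0.28 for O1-C6. The link between the ring and the oxygen appears there as a bond order of 1.32 for C7-O1.

Turning to distances, the reactants show C6-Br2 of length 1.98 Å at the reactant end of the path, and the saddle point shows C6-Br2 of length 2.46 Å at the saddle point. The forecast of 2.36 Å for C6-Br2 lay 0.10 Å too short.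

On the oxygen side, the product has O1-C6 of length 1.43 Å at the end of the path. The optimised saddle point has O1-C6 at 2.07 Å in the transition structure. The guess of 2.03 Å for O1-C6 came out 0.04 Å too short. The potential approximates ωB97M-V/def2-TZVPD.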